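`CC(=O)O[B:1](OC(C)=O)[CH2:4][C:6](C)=[O:5]`

Start with what sits around the boron. The boron atom B1 carries two acetoxy groups and is bonded to C4, a methylene carbon. C4 stands next to the ketone carbon C6, which also bears a methyl group and is double-bonded to O5. The reaction as drawn is `CC(=O)O[B:1](OC(C)=O)[CH2:4][C:6](C)=[O:5]>>CC(=O)O[B:1](OC(C)=O)[O:5][C:6](C)=[CH2:4]`. The step drawn here, read from left to right, is a 1,3-shift of boron from carbon to oxygen in an alpha-boryl ketone. On paper, B1-O5 forms and B1-C4 breaks, while C4-C6 rises to a double bond and C6-O5 drops to a single bond.

The forecaster pictured boron bonded partly to both C4 and O5 along the way. It reasoned that the acetoxy oxygens would temper the Lewis acidity of boron and make the coordination of O5 slightly costlier. It reasoned that boron would share its bonding between two partners with ease. It judged the carbonyl to be in position already. For the overall change, one would expect a clearly favourable step from the great strength of the boron-oxygen bond. The forecaster thought the enol ether framework would give back part of that gain. It argued that the acetoxy groups would leave the carbon-boron bond of the reactant weak and polar.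

How high is the climb over this shift? What follows is electronic energy at ωB97M-V/def2-TZVP on geometries from B3LYP-D3(BJ)/def2-SVP in the gas phase wherever nothing else is named, with each barrier counted from the reactant at its lowest located minimum. For this shift the calculation gives a barrier in electronic energy above the reactant at its lowest located minimum at ωB97M-V/def2-TZVP//B3LYP-D3(BJ)/def2-SVP in the gas phase that comes to 14.4 kcal/mol. The blind forecast of 16.0 kcal/mol for the barrier in electronic energy above the reactant at its lowest located minimum at ωB97M-V/def2-TZVP//B3LYP-D3(BJ)/def2-SVP in the gas phase was 1.6 kcal/mol too high, which counts as a hit.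

What do the vibrations do to that number? Zero-point energy is the vibrational energy a molecule keeps even in its lowest vibrational state. With that term included, the step shows a barrier in electronic energy with zero-point energy above the reactant at its lowest located minimum at ωB97M-V/def2-TZVP//B3LYP-D3(BJ)/def2-SVP in the gas phase that comes to 13.3 kcal/mol. Enthalpy is the next kind to look at, and here the step has a barrier in enthalpy above the reactant at its lowest located minimum at ωB97M-V/def2-TZVP//B3LYP-D3(BJ)/def2-SVP in the gas phase that comes to 12.9 kcal/mol. Free energy comes after that, with a barrier in free energy (harmonic, 1 atm) above the reactant at its lowest located minimum at ωB97M-V/def2-TZVP//B3LYP-D3(BJ)/def2-SVP in the gas phase that comes to 13.9 kcal/mol. Going from electronic energy to free energy (harmonic, 1 atm) at B3LYP-D3(BJ)/def2-SVP in the gas phase moves the barrier, counted from the reactant at its lowest located minimum, by 0.5 kcal/mol, which counts as about the same. Handling the low modes after Grimme brings a barrier in free energy (low modes after Grimme, 1 atm) above the reactant at its lowest located minimum at ωB97M-V/def2-TZVP//B3LYP-D3(BJ)/def2-SVP in the gas phase that comes to 13.7 kcal/mol. The standard state is the last thing to change on this list, and the harmonic treatment then shows a barrier in free energy (harmonic, 1 M) above the reactant at its lowest located minimum at ωB97M-V/def2-TZVP//B3LYP-D3(BJ)/def2-SVP in the gas phase that comes to 13.9 kcal/mol. With the low modes after Grimme, the figure is a barrier in free energy (low modes after Grimme, 1 M) above the reactant at its lowest located minimum at ωB97M-V/def2-TZVP//B3LYP-D3(BJ)/def2-SVP in the gas phase that comes to 13.7 kcal/mol.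

From where is the climb counted? The minimum at the reactant end of the path is a starting point of its own. Counted from there, the step has a barrier in electronic energy above the minimum at the reactant end of the path at ωB97M-V/def2-TZVP//B3LYP-D3(BJ)/def2-SVP in the gas phase that comes to 14.0 kcal/mol.

Where does the step lead? The product `[CH2:4]=[C:6](C)[O:5][B:1](OC(C)=O)OC(C)=O` carries B1 on O5, and C4 stands as the methylene end of a carbon-carbon double bond to C6. The path ends with a reaction energy of -9.3 kcal/mol in electronic energy between the minima at the two ends of the path at ωB97M-V/def2-TZVP//B3LYP-D3(BJ)/def2-SVP in the gas phase. The geometry method records a reaction energy of -10.4 kcal/mol in electronic energy between the minima at the two ends of the path at B3LYP-D3(BJ)/def2-SVP in the gas phase. The calculation also has a reaction energy of -10.6 kcal/mol in electronic energy between the separate, relaxed molecules of the two sides at ωB97M-V/def2-TZVP//B3LYP-D3(BJ)/def2-SVP in the gas phase. On the reaction energy, the blind forecast of -18.0 kcal/mol for the reaction energy in electronic energy between the separate, relaxed molecules of the two sides at ωB97M-V/def2-TZVP//B3LYP-D3(BJ)/def2-SVP in the gas phase was 7.4 kcal/mol too low.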